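We put the structures on the board as the forecaster met them: `CC(=O)[CH:5]=[N+:2]=[N-:6].C[C:7]#[C:9]Cc1ccccc1>>CC(=O)[C@@H:5]1[N:2]=[N:6][C:7](C)=[C:9]1Cc1ccccc1`. The forecaster reasoned that the acetyl group on C5 would draw electron density out of the diazo unit. As drawn, from left to right, this step is a 1,3-dipolar cycloaddition of a diazo compound to an alkyne. Partner A is `CC(=O)[CH:5]=[N+:2]=[N-:6]`, which bears N2, C5 and N6, and partner B is `C[C:7]#[C:9]Cc1ccccc1`, which bears C7 and C9.

Let us read the drawing slowly before we go on. C5 carries the acetyl group and one hydrogen, C7 carries the methyl group, and C9 carries the benzyl group. Two bonds form, C5-C9 and N6-C7, and a ring of five atoms closes through C5, N2, N6, C7 and C9. In the drawn product C5-N2 has dropped to a single bond, and the triple bond between C7 and C9 has become the double bond of the ring.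

Now back to the forecaster's chain of thought. It reasoned that the filled orbital of the diazo unit would sit lower on account of the acetyl group. The forecaster expected partner A to react mainly through its vacant orbital, with the filled pi orbital of the alkyne as the other half of the pair. The forecaster judged that a methyl and a benzyl group would leave the alkyne somewhat electron-rich. Both of those groups would have to bend back on the way up, and the forecaster reasoned that this bending would cost energy. The methyl group on C7 should sit near the forming N6-C7 bond. The forecaster weighed these points against each other and wrote down a figure for the barrier.

Then it turned to the geometry. The forecaster pictured C5 as the nucleophilic carbon attacking C9. It expected C9 to carry the larger coefficient in the filled orbital of the alkyne. The forecaster expected C5-C9 to be the more advanced bond at the saddle point, with N6-C7 trailing at a longer distance. The forecaster concluded that both forming bonds would still be long and the alkyne only slightly bent, which would put the transition state on the early side of the path.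

So we leave the forecast and turn to the calculation, one question at a time. What do we meet at the top of the path? The saddle point has a single imaginary frequency of 461i cm-1, and the path has a single stage. Within that motion, C5-C9 makes up 57% of the stretching of the two forming bonds in the imaginary mode, and N6-C7 makes up 43% of the stretching of the two forming bonds in the imaginary mode.

Let us take the distances one by one. The optimised structure has a C5-C9 distance of 2.27 Å at the transition state. The forecast of 2.25 Å for C5-C9 came out 0.02 Å too short, which counts as a hit. For the bond on the nitrogen side we read an N6-C7 distance of 2.21 Å. The forecast of 2.55 Å for N6-C7 came out 0.34 Å too long. For scale, we write beside them the ring of the finished molecule, with a C5-C9 distance of 1.50 Å at the product end of the path and an N6-C7 distance of 1.43 Å.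

Distances alone leave us short of a measure of progress, and we need one definition here: by bond order is meant the Wiberg bond order in the IAO basis, by charge the IAO charge, at B3LYP-D3(BJ)/def2-SVP. The new links carry a bond order of 0.29 for C5-C9 at the transition state and a bond order of 0.30 for N6-C7. Around the ring the saddle point also holds a bond order of 1.25 for C5-N2, a bond order of 2.44 for C9-C7 and a bond order of 2.27 for N2-N6. C5-C9 stands at 29% of its change in bond order, and N6-C7 stands at 27% of its change in bond order. The two forming bonds have made 28% of their change in bond order on average. The blind forecast that the transition state would be early holds: the saddle point is early.

Next we look at the frontier orbitals of the two separate molecules. The gap from the HOMO of partner A to the LUMO of partner B at B3LYP-D3(BJ)/def2-SVP, 6.6 eV, is larger than the gap from the HOMO of partner B to the LUMO of partner A at B3LYP-D3(BJ)/def2-SVP, 4.4 eV. At the saddle point itself, partner A carries a net charge of 0.02 e on partner A at the transition state, and partner B carries a net charge of -0.02 e on partner B at the transition state.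

That leaves the energies, and we fix our convention before writing any down: unless something else is named, barriers are counted from the separated molecules and given in electronic energy, in the gas phase, at ωB97M-V/def2-TZVP//B3LYP-D3(BJ)/def2-SVP. Across the whole step the calculation places a reaction energy of -51.2 kcal/mol between the separate, relaxed molecules of the two sides, in electronic energy at ωB97M-V/def2-TZVP//B3LYP-D3(BJ)/def2-SVP in the gas phase. Now we split the climb into its parts. The electronic distortion energy of partner A at B3LYP-D3(BJ)/def2-SVP in the gas phase, 22.2 kcal/mol, is larger than that of partner B, 13.3 kcal/mol. Once bent into shape, the two partners meet with an electronic interaction energy of -22.6 kcal/mol between the two distorted partners at the transition state at B3LYP-D3(BJ)/def2-SVP in the gas phase. The 22.2 kcal/mol of electronic energy to distort partner A, the 13.3 kcal/mol of electronic energy to distort partner B and the electronic interaction energy of -22.6 kcal/mol between them add up to the barrier of 12.9 kcal/mol in electronic energy above the separated molecules at B3LYP-D3(BJ)/def2-SVP in the gas phase. For our home convention, the climb comes out as a barrier of 18.2 kcal/mol above the separated molecules, in electronic energy at ωB97M-V/def2-TZVP//B3LYP-D3(BJ)/def2-SVP in the gas phase. The blind forecast of 20.0 kcal/mol for the barrier in electronic energy above the separated molecules at ωB97M-V/def2-TZVP//B3LYP-D3(BJ)/def2-SVP in the gas phase came out 1.8 kcal/mol too high, which counts as a hit.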